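How high is the barrier of this step, when one saddle point can be quoted as several different numbers?

Let us begin with the drawing: `CO[C:8]([O:4][C@H:5](c1ccccc1)[CH:2]=[CH2:9])=[CH2:3]>>CO[C:8](=[O:4])[CH2:3][CH2:9]/[CH:2]=[CH:5]\c1ccccc1`. The methoxy group sits on C8, which also carries O4 and the methylene end C3. O4 leads to C5, and C5 bears the phenyl group and is bonded to C2. C2 and C9 make up the vinyl group. Reading across the arrow, C3-C9 forms and O4-C5 breaks. C8-O4 rises to a double bond, and so does C5-C2. C3-C8 drops to a single bond, and so does C2-C9. The transition state holds these atoms in a ring of six, in a chair. The step drawn here, read from left to right, is a Claisen-type [3,3]-sigmatropic rearrangement of an allyl vinyl or allyl aryl ether, sulfide or amine.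

Now think as someone without a computer. The forecaster reasoned that the oxygen lone pair of the methoxy group should ease the step because it would support a partial positive charge at C8. It thought the phenyl group should ease the breaking of O4-C5. A cis alkene in the product would cost a little in return. The forecaster concluded that the barrier should come out somewhat lowered overall.

For the energy of the whole step, the forecaster reasoned that a strong carbonyl double bond and a carbon-carbon single bond would replace a carbon-carbon double bond and a weak carbon-oxygen single bond. Conjugation of the new alkene with the phenyl ring should add stabilization, and the cis arrangement should give some of it back. The forecaster expected the product to lie well below the reactant.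

Now to the energies. What follows is electronic energy at ωB97M-V/def2-TZVP on geometries from B3LYP-D3(BJ)/def2-SVP in the gas phase, with each barrier counted from the reactant at its lowest located minimum, wherever nothing else is named. For our chair, the calculation gives a barrier that comes to 26.2 kcal/mol above the reactant at its lowest located minimum, in electronic energy at ωB97M-V/def2-TZVP//B3LYP-D3(BJ)/def2-SVP in the gas phase. The blind forecast of 26.0 kcal/mol for the barrier in electronic energy above the reactant at its lowest located minimum at ωB97M-V/def2-TZVP//B3LYP-D3(BJ)/def2-SVP in the gas phase proved 0.2 kcal/mol too low, which counts as a hit.

Your question really begins here, with the structures held fixed and only the method changing. Keeping the structures of the saddle point and of the minima on both sides as B3LYP-D3(BJ)/def2-SVP gave them, the barrier in electronic energy above the reactant at its lowest located minimum in the gas phase is 19.7 kcal/mol at B3LYP-D3(BJ)/def2-SVP, 21.1 kcal/mol at B3LYP/6-31G(d), 26.0 kcal/mol at M06-2X/6-311+G(d,p), 25.4 kcal/mol at ωB97X-D/def2-TZVP and 26.2 kcal/mol at ωB97M-V/def2-TZVP. Take the method that supplied the geometries as the reference. In electronic energy in the gas phase, the change from B3LYP-D3(BJ)/def2-SVP to B3LYP/6-31G(d)//B3LYP-D3(BJ)/def2-SVP raises the barrier, counted from the reactant at its lowest located minimum, by 1.4 kcal/mol. Next, in electronic energy in the gas phase, the change from B3LYP-D3(BJ)/def2-SVP to M06-2X/6-311+G(d,p)//B3LYP-D3(BJ)/def2-SVP raises the barrier, counted from the reactant at its lowest located minimum, by 6.3 kcal/mol. Finally, in electronic energy in the gas phase, the change from B3LYP-D3(BJ)/def2-SVP to ωB97X-D/def2-TZVP//B3LYP-D3(BJ)/def2-SVP raises the barrier, counted from the reactant at its lowest located minimum, by 5.7 kcal/mol.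

Where does the step lead? It has a reaction energy that comes to -36.1 kcal/mol between the reactant and the product, each at its lowest located minimum, in electronic energy at ωB97M-V/def2-TZVP//B3LYP-D3(BJ)/def2-SVP in the gas phase. The blind forecast of -27.0 kcal/mol for the reaction energy in electronic energy between the reactant and the product, each at its lowest located minimum at ωB97M-V/def2-TZVP//B3LYP-D3(BJ)/def2-SVP in the gas phase proved 9.1 kcal/mol too high. The path has a reaction energy that comes to -45.5 kcal/mol between the minima at the two ends of the path, in electronic energy at ωB97M-V/def2-TZVP//B3LYP-D3(BJ)/def2-SVP in the gas phase. It also carries a reaction energy that comes to -45.8 kcal/mol between the minima at the two ends of the path, in electronic energy at B3LYP-D3(BJ)/def2-SVP in the gas phase.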